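`Clc1cccc(C[S@@H+:6][SiH2-:3])c1`

Sulfur S6 as drawn bears three partners: a hydrogen, H6; a silicon, Si3, with two further hydrogens of its own; and a methylene group that links it to a benzene ring with a chlorine at the meta position. S6 carries a formal positive charge and Si3 a formal negative charge. The whole step reads `Clc1cccc(C[S@@H+:6][SiH2-:3])c1>>Clc1cccc(C[S:6][SiH3:3])c1`.

The step drawn here, read from left to right, is a shift of a hydrogen from sulfur to silicon in the Lewis adduct of a silylene with a single thiol molecule, the second half of the insertion into the S-H bond, computed in the gas phase.

Si3-H6 forms and S6-H6 breaks, and on the right both formal charges are gone. How high is the saddle point between these two ends? How does that height depend on the kind of energy, on the level of theory and on the medium?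

What follows is electronic energy at ωB97M-V/def2-TZVP on geometries from B3LYP-D3(BJ)/def2-SVP in the gas phase, with each barrier counted from the reactant at its lowest located minimum, wherever nothing else is named. For this step the calculation finds a barrier that comes to 19.9 kcal/mol in electronic energy above the reactant at its lowest located minimum at ωB97M-V/def2-TZVP//B3LYP-D3(BJ)/def2-SVP in the gas phase.

Which number stands there when the bare electronic energy gives way to other kinds? Zero-point energy comes in first, with a barrier that comes to 17.7 kcal/mol in electronic energy with zero-point energy above the reactant at its lowest located minimum at ωB97M-V/def2-TZVP//B3LYP-D3(BJ)/def2-SVP in the gas phase. Enthalpy comes next, with a barrier that comes to 17.4 kcal/mol in enthalpy above the reactant at its lowest located minimum at ωB97M-V/def2-TZVP//B3LYP-D3(BJ)/def2-SVP in the gas phase. The harmonic treatment of free energy then has a barrier that comes to 18.3 kcal/mol in free energy (harmonic, 1 atm) above the reactant at its lowest located minimum at ωB97M-V/def2-TZVP//B3LYP-D3(BJ)/def2-SVP in the gas phase. Treated after Grimme, the low modes leave a barrier that comes to 18.1 kcal/mol in free energy (low modes after Grimme, 1 atm) above the reactant at its lowest located minimum at ωB97M-V/def2-TZVP//B3LYP-D3(BJ)/def2-SVP in the gas phase.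

A standard state names the fixed concentration or pressure at which each species is taken when its free energy is quoted. On the concentration footing the step shows a barrier that comes to 18.3 kcal/mol in free energy (harmonic, 1 M) above the reactant at its lowest located minimum at ωB97M-V/def2-TZVP//B3LYP-D3(BJ)/def2-SVP in the gas phase, and beside it stands a barrier that comes to 18.1 kcal/mol in free energy (low modes after Grimme, 1 M) above the reactant at its lowest located minimum at ωB97M-V/def2-TZVP//B3LYP-D3(BJ)/def2-SVP in the gas phase.

What do other levels make of the same geometries? The barrier in electronic energy above the reactant at its lowest located minimum in the gas phase, always with the saddle point and the minima on both sides as optimised at B3LYP-D3(BJ)/def2-SVP, comes to 15.4 kcal/mol at B3LYP-D3(BJ)/def2-SVP, 19.3 kcal/mol at M06-2X/6-31G(d), 16.9 kcal/mol at PBE0-D3(BJ)/def2-TZVP, 18.9 kcal/mol at ωB97X-D/def2-TZVP and 19.9 kcal/mol at ωB97M-V/def2-TZVP. Counted against the level of the geometries themselves, going from B3LYP-D3(BJ)/def2-SVP to PBE0-D3(BJ)/def2-TZVP//B3LYP-D3(BJ)/def2-SVP, in electronic energy in the gas phase, raises the barrier, counted from the reactant at its lowest located minimum, by 1.5 kcal/mol. Going from B3LYP-D3(BJ)/def2-SVP to ωB97X-D/def2-TZVP//B3LYP-D3(BJ)/def2-SVP, in electronic energy in the gas phase, raises the barrier, counted from the reactant at its lowest located minimum, by 3.5 kcal/mol. Going from B3LYP-D3(BJ)/def2-SVP to M06-2X/6-31G(d)//B3LYP-D3(BJ)/def2-SVP, in electronic energy in the gas phase, raises the barrier, counted from the reactant at its lowest located minimum, by 3.9 kcal/mol.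

What does a surrounding continuum do to the saddle point? At B3LYP-D3(BJ)/def2-SVP, in electronic energy, a conductor-like polarizable continuum model of acetonitrile in place of the gas phase raises the barrier, counted from the reactant at its lowest located minimum, by 4.5 kcal/mol, and at B3LYP-D3(BJ)/def2-SVP, in electronic energy, the SMD (solvation model based on density) continuum model of acetonitrile in place of the gas phase raises the barrier, counted from the reactant at its lowest located minimum, by 4.1 kcal/mol. At B3LYP-D3(BJ)/def2-SVP, in electronic energy, a conductor-like polarizable continuum model of toluene in place of the gas phase raises the barrier, counted from the reactant at its lowest located minimum, by 2.4 kcal/mol, and at B3LYP-D3(BJ)/def2-SVP, in electronic energy, the SMD (solvation model based on density) continuum model of toluene in place of the gas phase raises the barrier, counted from the reactant at its lowest located minimum, by 1.9 kcal/mol.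

Where does the step lead?

The step has a reaction energy that comes to -47.0 kcal/mol in electronic energy between the minima at the two ends of the path at ωB97M-V/def2-TZVP//B3LYP-D3(BJ)/def2-SVP in the gas phase.

It also has a reaction energy that comes to -45.6 kcal/mol in electronic energy between the minima at the two ends of the path at B3LYP-D3(BJ)/def2-SVP in the gas phase.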